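`C=CC[N:6]=[N+:5]=[N-:7].O=[N+]([O-])[C:4]1=[CH:3]CCC1`

Which number do I quote as the barrier of this step?

Start with the drawing. C4 carries the nitro group and sits in a five-membered carbon ring. Its neighbour across the ring double bond, C3, carries one hydrogen. In the other molecule the azide chain runs N6, N5, N7; N6 carries the allyl group and N7 is the free end. The step as drawn is `C=CC[N:6]=[N+:5]=[N-:7].O=[N+]([O-])[C:4]1=[CH:3]CCC1>>C=CC[N:6]1[N:5]=[N:7][C@H:3]2CCC[C@@:4]12[N+](=O)[O-]`.

As drawn, from left to right, this step is a 1,3-dipolar cycloaddition of an azide to an alkene.

N6-C4 forms and N7-C3 forms, so a new five-membered ring closes, fused to the carbon ring. C4-C3 drops to a single bond, and N6-N5 drops to a single bond as well.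

What might one estimate from the structures alone? The forecaster reasoned that the azide would be a poor donor. It reasoned that the nitro group would pull the empty orbital of the alkene down. The forecaster expected that pull to help only in part and to leave a real barrier. For the whole step, the forecaster reasoned that trading two pi bonds for two sigma bonds would release energy. It expected the lost conjugation of the nitro group to take some of that back. The quaternary carbon at C4 and the fused bicyclic product should cost something too.

Now to your question. Every barrier below belongs to one and the same saddle point, where the reacting atoms form a ring of five atoms. What follows is electronic energy at ωB97M-V/def2-TZVP on geometries from B3LYP-D3(BJ)/def2-SVP in the gas phase, with each barrier counted from the separated molecules, wherever nothing else is named.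

Start from the bare electronic energy, where the calculation gives a 16.6 kcal/mol barrier above the separated molecules, in electronic energy at ωB97M-V/def2-TZVP//B3LYP-D3(BJ)/def2-SVP in the gas phase.

The blind forecast of 16.0 kcal/mol for the barrier in electronic energy above the separated molecules at ωB97M-V/def2-TZVP//B3LYP-D3(BJ)/def2-SVP in the gas phase proved 0.6 kcal/mol too low, which counts as a hit.

Next comes a vibrational term. Zero-point energy is the vibrational energy that a molecule keeps even at absolute zero. With that term the step has a 17.6 kcal/mol barrier above the separated molecules, in electronic energy with zero-point energy at ωB97M-V/def2-TZVP//B3LYP-D3(BJ)/def2-SVP in the gas phase. Enthalpy comes next, with a 17.0 kcal/mol barrier above the separated molecules, in enthalpy at ωB97M-V/def2-TZVP//B3LYP-D3(BJ)/def2-SVP in the gas phase. Passing to free energy, the step shows a 31.7 kcal/mol barrier above the separated molecules, in free energy (harmonic, 1 atm) at ωB97M-V/def2-TZVP//B3LYP-D3(BJ)/def2-SVP in the gas phase. A different treatment of the low modes gives a 31.9 kcal/mol barrier above the separated molecules, in free energy (low modes after Grimme, 1 atm) at ωB97M-V/def2-TZVP//B3LYP-D3(BJ)/def2-SVP in the gas phase. Changing the standard state on the harmonic number gives a 29.8 kcal/mol barrier above the separated molecules, in free energy (harmonic, 1 M) at ωB97M-V/def2-TZVP//B3LYP-D3(BJ)/def2-SVP in the gas phase. With both changes in place, the step has a 30.0 kcal/mol barrier above the separated molecules, in free energy (low modes after Grimme, 1 M) at ωB97M-V/def2-TZVP//B3LYP-D3(BJ)/def2-SVP in the gas phase.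

That leaves the question of where the step leads. The path ends with a -28.9 kcal/mol reaction energy between the minima at the two ends of the path, in electronic energy at ωB97M-V/def2-TZVP//B3LYP-D3(BJ)/def2-SVP in the gas phase. The same minima carry a -24.1 kcal/mol reaction energy between the minima at the two ends of the path, in electronic energy at B3LYP-D3(BJ)/def2-SVP in the gas phase. The relaxed molecules show a -35.8 kcal/mol reaction energy between the separate, relaxed molecules of the two sides, in electronic energy at ωB97M-V/def2-TZVP//B3LYP-D3(BJ)/def2-SVP in the gas phase.

The blind forecast of -28.0 kcal/mol for the reaction energy in electronic energy between the separate, relaxed molecules of the two sides at ωB97M-V/def2-TZVP//B3LYP-D3(BJ)/def2-SVP in the gas phase proved 7.8 kcal/mol too high.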